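Start with the groups on the reacting atoms, as drawn in `C=C[O-:3].CC/[CH:8]=[CH:5]/[C:2](=O)OC>>C=C[O:3][C@H:8](CC)/[CH:5]=[C:2](\[O-])OC`. On the left, O3 bears the negative charge and is attached to a vinyl group. On the other partner, C8 carries an ethyl group and a hydrogen and is double-bonded to C5. C5 carries a hydrogen and is attached to C2, the carbonyl carbon of a methyl ester group. Neither partner holds a ring. The drawing shows one new bond: O3-C8 forms. C8-C5 drops to a single bond, C5-C2 rises to a double bond and the bond from C2 to the carbonyl oxygen drops to a single bond. In the product, C8 carries O3, the ethyl group, a hydrogen and C5, and the negative charge stands on the former carbonyl oxygen.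

As drawn, from left to right, this step is a conjugate addition to an unsaturated carbonyl compound.

The forecaster judged the ester group to be a weaker activator than a ketone or a nitrile. The forecaster expected the ethyl group on C8 to raise the barrier somewhat and to make that carbon a poorer target. It reasoned that the charge would be spread out at both ends of the path, so solvation should change little along it. The forecaster concluded that the barrier should depend mainly on the cost of disturbing the conjugated system. It reasoned that the anions on the two sides should be roughly comparable in charge stabilization. The forecaster argued that a new sigma bond made at the expense of a pi bond should release some energy. It thought that losing the favourable charge distribution on oxygen would keep that gain mild.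

How high is the climb to the saddle point? The setting, unless another is named: electronic energy, ωB97M-V/def2-TZVP//B3LYP-D3(BJ)/ma-def2-SVP (with p functions on hydrogen), a conductor-like polarizable continuum model of dimethyl sulfoxide, with a barrier measured from the separated molecules; the geometries were optimised in that medium too. For the step as drawn, the calculation gives a barrier of 5.3 kcal/mol at ωB97M-V/def2-TZVP//B3LYP-D3(BJ)/ma-def2-SVP (with p functions on hydrogen) in a conductor-like polarizable continuum model of dimethyl sulfoxide, in electronic energy, above the separated molecules. Concerning the height of the climb, the blind forecast of 14.0 kcal/mol for the barrier in electronic energy above the separated molecules at ωB97M-V/def2-TZVP//B3LYP-D3(BJ)/ma-def2-SVP (with p functions on hydrogen) in a conductor-like polarizable continuum model of dimethyl sulfoxide turned out 8.7 kcal/mol too high.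

That count begins with the two molecules apart from each other. The path itself begins somewhere else, at the complex of the two partners. For the same saddle point, this second count comes to a barrier of 8.1 kcal/mol at ωB97M-V/def2-TZVP//B3LYP-D3(BJ)/ma-def2-SVP (with p functions on hydrogen) in a conductor-like polarizable continuum model of dimethyl sulfoxide, in electronic energy, above the complex of the two partners.

Next comes the choice of method. One set of structures, the saddle point and the minima on both sides as optimised at B3LYP-D3(BJ)/ma-def2-SVP (with p functions on hydrogen), gives a barrier in electronic energy above the separated molecules in a conductor-like polarizable continuum model of dimethyl sulfoxide of 7.2 kcal/mol at B3LYP-D3(BJ)/ma-def2-SVP (with p functions on hydrogen), 6.9 kcal/mol at B3LYP-D3(BJ)/def2-TZVP, 4.3 kcal/mol at PBE0-D3(BJ)/def2-TZVP, 7.5 kcal/mol at ωB97X-D/def2-TZVP and 5.3 kcal/mol at ωB97M-V/def2-TZVP.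

That leaves the question of where the step leads. This step has a 3.7 kcal/mol reaction energy at ωB97M-V/def2-TZVP//B3LYP-D3(BJ)/ma-def2-SVP (with p functions on hydrogen) in a conductor-like polarizable continuum model of dimethyl sulfoxide, in electronic energy, between the minima at the two ends of the path. The same two minima show a 7.0 kcal/mol reaction energy at B3LYP-D3(BJ)/ma-def2-SVP (with p functions on hydrogen) in a conductor-like polarizable continuum model of dimethyl sulfoxide, in electronic energy, between the minima at the two ends of the path. The two sides have a 0.9 kcal/mol reaction energy at ωB97M-V/def2-TZVP//B3LYP-D3(BJ)/ma-def2-SVP (with p functions on hydrogen) in a conductor-like polarizable continuum model of dimethyl sulfoxide, in electronic energy, between the separate, relaxed molecules of the two sides. The blind forecast of -5.0 kcal/mol for the reaction energy in electronic energy between the separate, relaxed molecules of the two sides at ωB97M-V/def2-TZVP//B3LYP-D3(BJ)/ma-def2-SVP (with p functions on hydrogen) in a conductor-like polarizable continuum model of dimethyl sulfoxide turned out 5.9 kcal/mol too low.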